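Two methoxy groups and an ethyl group are the substituents on the four-membered ring of `CC[C@H:3]1[C:4](=O)[C:9](OC)=[C:6]1OC`: C9 and C6 each bear a methoxy group, and C3 bears the ethyl group and one hydrogen. C4 is a carbonyl carbon with no further substituent. Read round the ring, the atoms run C3, C4, C9, C6 and back to C3. The ring double bond lies between C9 and C6, so each methoxy oxygen stands on an alkene carbon, and the carbonyl carbon C4 is joined directly to the methoxy-bearing C9. C3 is the one saturated ring atom, lies between the carbonyl carbon C4 and the alkene carbon C6, and is the one stereocentre of the molecule. The reaction as drawn is `CC[C@H:3]1[C:4](=O)[C:9](OC)=[C:6]1OC>>CC/[CH:3]=[C:6](/OC)[C:9](OC)=[C:4]=O`. As drawn, from left to right, this step is an electrocyclic ring opening of a cyclobutenone to a vinylketene. Of the four ring bonds, C4-C3 breaks, and this opens the ring. No bond forms between atoms that were apart in the reactant. The three remaining ring bonds stay as connections, and the chain now runs C3, C6, C9, C4. Along it, C6-C3 rises to a double bond, C9-C6 drops to a single bond, and C4-C9 rises to a double bond. What is new in the open-chain `CC/[CH:3]=[C:6](/OC)[C:9](OC)=[C:4]=O` is an alkene at one end and a ketene unit at the other: C3 keeps its ethyl group and hydrogen but has ceased to be a stereocentre, and C4 now bears its oxygen and C9 and nothing else. As drawn, the ethyl group on C3 and the methoxy group on C6 stand trans across the new double bond. Barriers from the minimum at the reactant end of the path, in electronic energy, in the gas phase, on geometries optimised at B3LYP-D3(BJ)/def2-SVP. At B3LYP-D3(BJ)/def2-SVP this step's barrier is 30.2 kcal/mol, at ωB97M-V/def2-TZVP 33.6 kcal/mol: a move by +3.4 kcal/mol. Its class, 95 steps computed alike, has a median of +4.1 kcal/mol for that change, with eight of ten from +2.9 kcal/mol to +5.1 kcal/mol: this step lies inside that span. Add the class's median to a barrier at B3LYP-D3(BJ)/def2-SVP: in eight of ten or more of these steps the sum lay within 1.2 kcal/mol of the barrier at ωB97M-V/def2-TZVP; on a next step of the class allow for as much. For this step the sum is 34.3 kcal/mol and the barrier at ωB97M-V/def2-TZVP 33.6 kcal/mol: 0.7 kcal/mol apart, within the allowance; with nothing added the two barriers lie 3.4 kcal/mol apart; this step is one of the 95 steps counted.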